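Which bonds change, and between which atoms, when these two molecules react: `FC(F)(F)[C:2]#[N+:4][O-:1].COC[CH:5]=[CH2:7]>>COC[C@H:5]1[C:2](C(F)(F)F)=[N:4][O:1][CH2:7]1`?

Start with the groups at the reacting atoms. In `[O-:1][N+:4]#[C:2]C(F)(F)F`, C2 carries a trifluoromethyl group and is triply bonded to N4, and N4 is bonded to O1; the drawing places a positive formal charge on N4 and a negative one on O1. In `[CH2:7]=[CH:5]COC`, C5 and C7 are the two alkene carbons: C5 carries one hydrogen and a methoxymethyl group, and C7 is a methylene end.

The step drawn here, read from left to right, is a 1,3-dipolar cycloaddition of a nitrile oxide to an alkene.

Two bonds form: C2-C5 joins the carbon of the nitrile oxide to the substituted alkene carbon, and O1-C7 joins its oxygen to the methylene end. C5-C7 drops to a single bond. C2-N4, triple in the reactant, is a double bond in the product. In `COC[C@@H:5]1[CH2:7][O:1][N:4]=[C:2]1C(F)(F)F`, a five-membered ring holds O1, N4, C2, C5 and C7. N4 and O1 carry no formal charge there, and C5 is a stereocentre as drawn.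

One level serves throughout, B3LYP-D3(BJ)/def2-SVP, and the energies are electronic; a barrier is counted from the separated molecules; a solvent model enters by single points alone, on the geometries optimised in the gas phase. The barrier of this step is 5.2 kcal/mol in the gas phase, 6.5 kcal/mol in a conductor-like polarizable continuum model of acetonitrile; that makes a shift of +1.3 kcal/mol. Taking the 1,540 counted steps of the class together, the median shift of the barrier is +1.6 kcal/mol; eight of ten lie between +0.8 kcal/mol and +3.0 kcal/mol; this step, itself counted, lies within that span. With a further step of the class in view, add 1.6 kcal/mol to the value in the gas phase, and the result estimates that step's barrier in the conductor-like model of acetonitrile; the margin that goes with the estimate is 1.4 kcal/mol, the farthest that the span runs from its median; what the margin covers is the shift's spread among the counted steps, not a model's error; more than half of the median shift is margin here (1.4 kcal/mol of 1.6 kcal/mol): the direction carries to a further step, the size much less so. Worked through for this step, 5.2 kcal/mol plus 1.6 kcal/mol equals 6.8 kcal/mol; in the conductor-like model of acetonitrile the calculation finds 6.5 kcal/mol, a distance of 0.3 kcal/mol, inside the margin; without the 1.6 kcal/mol of the rule the gap is 1.3 kcal/mol.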